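Which atoms join up when this alkyne meets nitrous oxide, and what sits at those atoms?

A good place to start is the drawing, reading from it the groups on the reacting atoms: `[N-:6]=[N+:4]=[O:8].COc1ccc([C:3]#[CH:1])cc1>>COc1ccc(-[c:3]2[o:8][n:4][n:6][cH:1]2)cc1`. As drawn, from left to right, this step is a 1,3-dipolar cycloaddition of nitrous oxide to an alkyne.

On the alkyne `COc1ccc([C:3]#[CH:1])cc1`, C3 bears a benzene ring, and that ring carries a methoxy group para to C3, while C1, at the other end of the triple bond, bears one hydrogen. In `[N-:6]=[N+:4]=[O:8]`, O8 is the oxygen at one end of the chain, N6 is the nitrogen at the other end with the formal negative charge, and N4 is the central nitrogen with the formal positive charge. Two bonds form: O8-C3 joins the oxygen end to the carbon bearing the benzene ring, and N6-C1 joins the nitrogen end to the carbon bearing the hydrogen. In the product `COc1ccc(-[c:3]2[o:8][n:4][n:6][cH:1]2)cc1`, a ring of five atoms holds C3, O8, N4, N6 and C1. C3-C1 is the triple bond of the alkyne, and O8-N4 and N4-N6 are the two double bonds of nitrous oxide as drawn; all three stand in that ring in the product.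

Each barrier stands above the separated molecules; a solvent model enters by single points alone, on the geometries optimised in the gas phase; the barriers told here are electronic energies, all at B3LYP-D3(BJ)/def2-SVP. The barrier of this step is 22.8 kcal/mol in the gas phase, 24.5 kcal/mol in a conductor-like polarizable continuum model of acetonitrile: a change of +1.7 kcal/mol. Across the 99 steps counted in this class, this change of medium moves the barrier by +1.7 kcal/mol in the median; +1.3 kcal/mol to +2.3 kcal/mol covers eight of ten steps; this step, itself counted, lies within that span. Should a further step of the class come up, the barrier in the conductor-like model of acetonitrile is estimated as the one in the gas phase plus 1.7 kcal/mol; that estimate has a margin of 0.6 kcal/mol, the span's greatest distance from the median; what the margin covers is the shift's spread among the counted steps, not a model's error. For the step at hand, 22.8 kcal/mol plus 1.7 kcal/mol gives 24.5 kcal/mol, the very value computed in the conductor-like model of acetonitrile, to the tenth; with nothing added the gap would be 1.7 kcal/mol.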